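`C[C:8]1=[CH:1][CH:5]=[CH:2]C1.N#C[C:6](C#N)=[CH2:3]`

Notes on one swap. The group that changes sits directly on C8, one end of the cyclopentadiene diene and an atom that gains a bond: methyl in `C[C:8]1=[CH:1][CH:5]=[CH:2]C1`, methoxy in `CO[C:8]1=[CH:1][CH:5]=[CH:2]C1`. The other end of the diene, C2, carries only hydrogen. The partner in both reactions is `[CH2:3]=[C:6](C#N)C#N`, with two cyano groups on C6 and a bare methylene at C3. C8-C6 and C2-C3 form, C1-C5 rises to a double bond, C8-C1, C5-C2 and C3-C6 drop to single bonds, and the reacting atoms make a ring of six at the transition state.

From these structures one would expect a normal-demand addition, with the diene giving electrons and the alkene taking them. The forecaster reasoned that a methyl group would donate weakly and that a methoxy group would feed its oxygen lone pair straight into the diene. The methoxy group should then lift the occupied frontier level of the diene further and put more charge on C2, the end meeting the electrophilic methylene. The forecaster concluded that the methoxy member would have the lower barrier and put a figure on the gap.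

Barriers are counted from the separated molecules; unless something else is named they are given in electronic energy, in the gas phase, at ωB97M-V/def2-TZVP//B3LYP-D3(BJ)/def2-SVP. The blind forecast that the methoxy member would have the lower barrier holds: the barrier in electronic energy above the separated molecules at ωB97M-V/def2-TZVP//B3LYP-D3(BJ)/def2-SVP in the gas phase for the methyl member, 3.7 kcal/mol, is higher than that for the methoxy member, 1.4 kcal/mol. As to the size of the gap, the blind forecast of 4.0 kcal/mol for the gap by which the methoxy member would lie below the other, both barriers taken in electronic energy above the separated molecules at ωB97M-V/def2-TZVP//B3LYP-D3(BJ)/def2-SVP in the gas phase, came out 1.7 kcal/mol too large, which counts as a hit. With methoxy on C8 in place of methyl, the barrier in electronic energy above the separated molecules at ωB97M-V/def2-TZVP//B3LYP-D3(BJ)/def2-SVP in the gas phase of the methoxy member lies 2.3 kcal/mol below that of the methyl member.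

Now the transition states, bond by bond. Bond orders are Wiberg bond orders in the IAO basis and charges are IAO charges, at B3LYP-D3(BJ)/def2-SVP. C8-C6 ends on the atom that bears the changed group. The methyl member shows 2.82 Å for C8-C6 and 2.01 Å for C2-C3 at the transition state of the methyl member, and the methoxy member shows 2.82 Å for C8-C6 and 2.05 Å for C2-C3 at the transition state of the methoxy member. The two members are about the same in the C8-C6 distance, the charge on C2 and the charge on C3, all at the transition state. The next bond to ask about is C2-C3, at the unsubstituted end of the diene. Here C2-C3 at the transition state of the methyl member, 2.01 Å, is shorter than that bond at the transition state of the methoxy member, 2.05 Å. Within each member, C2-C3 is further along than C8-C6 at the transition state of the methyl member, and C2-C3 is further along than C8-C6 at the transition state of the methoxy member. The transition state is early in both members.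

Next, the two ends of the C8-C6 pair. On the atom with the changed group, the charge on C8 at the transition state of the methyl member, 0.09 e, is more negative than that at the transition state of the methoxy member, 0.27 e. At the dicyano end, the methyl member has a charge of -0.15 e on C6 at the transition state of the methyl member, and the methoxy member has a charge of -0.17 e on C6 at the transition state of the methoxy member.

As for where the step ends, the reaction energy in electronic energy between the separate, relaxed molecules of the two sides at ωB97M-V/def2-TZVP//B3LYP-D3(BJ)/def2-SVP in the gas phase for the methoxy member, -28.6 kcal/mol, is higher than that for the methyl member, -33.1 kcal/mol. A second pair of barriers closes these notes: the barrier in electronic energy above the separated molecules at B3LYP-D3(BJ)/def2-SVP in the gas phase for the methyl member, -2.9 kcal/mol, is higher than that for the methoxy member, -5.0 kcal/mol.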